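`O=CNC[C@H:4]([OH:6])[CH3:9]`

The single change between the two structures lies in the side chain on C4: in the formamidomethyl member, `[CH3:9][C@@H:4]([OH:6])CNC=O`, the methylene group on C4 is joined to the nitrogen of a formamide, while in the carbamoylmethyl member, `[CH3:9][C@@H:4]([OH:6])CC(N)=O`, the same methylene group is joined to the carbonyl carbon of a primary amide. The two reactants are isomers. The methylene carbon itself is common to both, and the varied atoms begin one position beyond it, two bonds away from C4. C4 is the atom that gives up two bonds in this step.

The reaction, `O=CNC[C@H:4]([OH:6])[CH3:9]>>O=CNC[C-:4]=[OH+:6].[CH4:9]`, expels methane. C9-C4 breaks, C4-H4 breaks and C9-H4 forms, and the three reacting atoms make up a ring of three at the transition state. The fragment that remains keeps the hydroxyl oxygen O6 on C4. How high is the climb to such a transition state, and does the exchange in the side chain alter it? Where does each bond stand at the saddle point, and where does the step end?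

For the energies, the level is ωB97M-V/def2-TZVP//B3LYP-D3(BJ)/def2-SVP in the gas phase and the energies are given in electronic energy, unless something else is named; a barrier is counted from the minimum at the reactant end of the path. According to the calculation, the barrier in electronic energy above the minimum at the reactant end of the path at ωB97M-V/def2-TZVP//B3LYP-D3(BJ)/def2-SVP in the gas phase of the carbamoylmethyl member and that of the formamidomethyl member lie 0.7 kcal/mol apart, which counts as about the same.

The side chain hangs on C4, and C9-C4 is the bond to the departing methyl group. How long is it in each member? The calculation gives that C9-C4 at the transition state of the carbamoylmethyl member, 2.27 Å, is shorter than that bond at the transition state of the formamidomethyl member, 2.31 Å. The methyl carbon then takes up H4, and here C9-H4 at the transition state of the carbamoylmethyl member, 1.42 Å, is shorter than that bond at the transition state of the formamidomethyl member, 1.47 Å. Within the formamidomethyl member, C4-H4 at the transition state of the formamidomethyl member, 1.21 Å, is shorter than C9-H4, 1.47 Å. Within the carbamoylmethyl member, C9-H4 at the transition state of the carbamoylmethyl member, 1.42 Å, is longer than C4-H4, 1.21 Å. On the position along the path, the calculation finds that the transition state is early in both members.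

What charge does the departing carbon carry? For this, charges are IAO charges and bond orders are Wiberg bond orders in the IAO basis, at B3LYP-D3(BJ)/def2-SVP. The calculation finds that the charge on C9 at the transition state of the formamidomethyl member, -0.54 e, is more negative than that at the transition state of the carbamoylmethyl member, -0.50 e. The carbon that stays behind shows a charge of 0.00 e on C4 at the transition state of the formamidomethyl member, set against a charge of -0.02 e on C4 at the transition state of the carbamoylmethyl member. For the remaining quantities, the two members are about the same in the C4-H4 distance and the charge on H4, all at the transition state.

The last question concerns the end of the step, where methane lies beside the fragment built on C4 and O6. The calculation gives that the reaction energy in electronic energy between the minima at the two ends of the path at ωB97M-V/def2-TZVP//B3LYP-D3(BJ)/def2-SVP in the gas phase for the formamidomethyl member, 59.2 kcal/mol, is lower than that for the carbamoylmethyl member, 63.5 kcal/mol.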